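`N#Cc1ccc(/[CH:5]=[CH:7]/[CH2:8][B:3]2OCCO2)cc1`

Note to self, reading the drawing: C5 carries one hydrogen and a benzene ring with a cyano group para to the chain, and C8 carries two hydrogens and B3, the boron of a five-membered ring closed through two oxygens and a two-carbon bridge. The reaction as drawn: `N#Cc1ccc(/[CH:5]=[CH:7]/[CH2:8][B:3]2OCCO2)cc1>>N#Cc1ccc([C@@H:5]([CH:7]=[CH2:8])[B:3]2OCCO2)cc1`.

The step drawn here, read from left to right, is a 1,3-borotropic shift of an allylboron compound.

Take the reactant, `N#Cc1ccc(/[CH:5]=[CH:7]/[CH2:8][B:3]2OCCO2)cc1`, along its chain. C5 and C7 share the double bond, drawn trans, with the aryl ring on C5 and the methylene C8 on C7. C7 bears one hydrogen and links C5 to C8. B3 has three neighbours: its two ring oxygens and C8. Neither structure has a formal charge. C5 has no bond to boron on this side, and the reactant has no stereocentre.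

Four bonds change, all among B3, C5, C7 and C8. B3-C5 forms. B3-C8 breaks. C8-C7 rises to a double bond, and C7-C5 drops to a single bond. The boron ring and the cyano-bearing ring are drawn the same on both sides, and each of the three chain carbons keeps its hydrogens: one on C5, one on C7, two on C8.

New in the product, `[CH2:8]=[CH:7][C@@H:5]([B:3]1OCCO1)c1ccc(C#N)cc1`, are the boron-carbon bond at C5 and the terminal double bond between C7 and C8. C5 now bears hydrogen, the aryl ring, B3 and C7, and it is drawn as a stereocentre of one configuration.

Geometries from B3LYP-D3(BJ)/def2-SVP; on them electronic energies in the gas phase, barriers from the reactant at its lowest located minimum. This step's barrier reads 41.8 kcal/mol at B3LYP-D3(BJ)/def2-SVP and 44.0 kcal/mol at B3LYP-D3(BJ)/def2-TZVP, a move by +2.2 kcal/mol. That move has a median of +2.2 kcal/mol in its class (47 steps computed alike) and runs from +1.4 kcal/mol to +2.6 kcal/mol in eight of ten: this step lies inside that span. Add the class's median to a barrier at B3LYP-D3(BJ)/def2-SVP: in eight of ten or more of these steps the sum lay within 0.8 kcal/mol of the barrier at B3LYP-D3(BJ)/def2-TZVP; on a next step of the class allow for as much. Held against this step: the sum, 44.0 kcal/mol, lies 0.0 kcal/mol from the barrier at B3LYP-D3(BJ)/def2-TZVP, 44.0 kcal/mol: inside the allowance.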